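In `CC[C:1]1=[CH:8][CH:9]=[CH:5]C1.C[N:6]=[O:3]>>CC[C@@:1]12C[C@@H:5]([CH:9]=[CH:8]1)[O:3][N:6]2C` the bonds to be made are C1-N6 and C5-O3. The step drawn here, read from left to right, is a hetero-Diels-Alder reaction of a diene with a heterodienophile. The diene `CC[C:1]1=[CH:8][CH:9]=[CH:5]C1` is a five-membered carbocycle: C1 and C8 are joined by a double bond, C9 and C5 by a second double bond, C8 and C9 by the single bond that links the two, and a methylene carbon completes the ring by linking C5 to C1. The ends of the diene differ as drawn: C1 carries an ethyl group and C5 a hydrogen. The heterodienophile `C[N:6]=[O:3]` is nitrosomethane, with a methyl group on N6 and a double bond from N6 to O3. C1-N6 forms at the end of the diene that carries the ethyl group, and C5-O3 forms at the end that carries the hydrogen. In the same step C1-C8 and C9-C5 each drop to a single bond, C8-C9 rises to a double bond, and N6-O3 drops to a single bond. At the saddle point the reacting atoms form a ring of six atoms, and the transition state is exo. In the product `CC[C@:1]12[CH:8]=[CH:9][C@H:5](C1)[O:3][N:6]2C` a new bridge of N6 and O3 spans C1 and C5, C1 now bears the ethyl group and N6, and C5 bears its hydrogen and O3. The two barriers are taken from the separated molecules; one level serves throughout, B3LYP-D3(BJ)/def2-SVP, for geometries and harmonic frequencies too; free energies are for ideal gases at 1 atm each, 298.15 K; in this class two molecules meet at the saddle point. A Gibbs free energy of activation adds to the electronic barrier the changes in zero-point energy, thermal enthalpy and, times minus the temperature, entropy. This step's barrier is 13.1 kcal/mol in electronic energy and 28.4 kcal/mol in free energy: a correction of +15.3 kcal/mol. By itself the entropy term is +14.1 kcal/mol: two molecules that moved freely are one unit at the saddle point, and that motion is now vibration. +15.1 kcal/mol is the median correction over 630 of the class's steps, and +14.2 kcal/mol to +15.9 kcal/mol holds four in five of them; the step told here lies inside that range. An estimate for a further step of the class: its electronic barrier and 15.1 kcal/mol on top, give or take 0.9 kcal/mol; at least four counted steps in five bear that out. The rule's answer for this step is 28.2 kcal/mol, the calculated barrier 28.4 kcal/mol; they part by 0.2 kcal/mol: inside the margin. B3LYP-D3(BJ)/def2-SVP puts this step's electronic barrier too low: on the same geometries ωB97M-V/def2-TZVP gives 21.7 kcal/mol.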